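`[CH3:1][S:5][c:6]1[cH:10]cc[cH:7][c:11]1-[c:12]1[n:4]nc2[n:3]1[cH:9]c(cc2)Sc1c(CNC(=O)Nc2n(nc(c2)C(C)(C)C)-c2cc(O)ccc2)cccc1`

How high is the barrier when the two aromatic rings of this molecule pass each other about C11-C12? Here is the drawing: `[CH3:1][S:5][c:6]1[cH:10]cc[cH:7][c:11]1-[c:12]1[n:4]nc2[n:3]1[cH:9]c(cc2)Sc1c(CNC(=O)Nc2n(nc(c2)C(C)(C)C)-c2cc(O)ccc2)cccc1`. The source of both energies and geometries is OrbMol v2, which is a neural network potential. Start at the axis and read outward. The bond C11-C12 joins a benzene ring to the five-membered ring of a fused triazolopyridine, and C6 of that benzene ring carries a methylthio group through S5, with C1 as its methyl carbon. The step is a rotation about the bond that joins two aromatic rings, by way of the flat form. Of the four atoms beside the axis, N3 belongs to a fused ring, N4 is bare, C6 bears a sulfur substituent and C7 bears a hydrogen. The six-membered ring of the fused system carries, through a second sulfur, a long tail: a benzyl group, a urea, and a pyrazole bearing a tert-butyl group and a hydroxyphenyl ring.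

The drawing leaves several things open. Which atoms meet as the rings pass? How far do the rings turn at each stage? Does the axis itself give way? Does the methylthio group stay put? And what does the passage cost?

In the flat form C6 lines up with N4, and C7 with N3. Where C6 passes N4, the nearest approach is H1···N4 at 2.53 Å. At the top of the barrier, where C7 meets N3, H7···H9 is down to 1.71 Å. In the starting form the twist of one ring against the other is about 55°, at the top of the barrier 4°, in the final form about 40°. The dihedral angle C6-C11-C12-N3 measures -179° at the top of the barrier. C11-C12 passes from 1.47 Å in the starting form to 1.48 Å at the top of the barrier and to 1.47 Å in the final form. The angle C11-C12-N3 moves from 124° through 129° at the top of the barrier to 124°. The group joined through S5-C6 turns as well: the dihedral angle C1-S5-C6-C10 is -124° at the top of the barrier. The potential stands in for ωB97M-V in def2-TZVPD. Now for the energies of this walk, read along one scale. Barriers start from the starting form, as gas-phase electronic energy. The passage climbs over a 9.3 kcal/mol barrier. A single initial conformer underlies the barrier. The end lies 5.9 kcal/mol above the start, and the final form then faces 3.4 kcal/mol for the reverse step. A second flat form, C6 beside N3, was left out.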